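`Cl/[CH:4]=[CH:5]\[CH:8]=[CH2:1].O=C1C=C(Cl)C(=O)[CH:9]=[CH:2]1`

Look at the two molecules the way the forecaster did, with nothing but the drawings to go on. The forecaster thought at once of a ring closure in which everything happens in one passage. To the forecaster the ring with two carbonyl groups and a chlorine atom was a partner that should pull electron density out of its reacting double bond, so the climb should stay moderate. Against that, the forecaster reasoned that the chlorine at the end of the open chain would point inward once the chain curls up, and it reasoned that reaching this shape would cost energy. Weighing the two, the forecaster expected a moderate barrier with that cost added on top.

What did it say about the two new bonds? The forecaster argued that C1 is an end carbon without a substituent and should bond readily to C9. It reasoned that C4 carries the chlorine, so its bond to C2 should trail and should be the longer of the two at the saddle point. And where on the path would that saddle point lie? The forecaster judged that the new bonds would still be beyond bonding distance and the chain only partly reshaped, so it expected a central transition state.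

Before you meet any number, fix the names, which you will need below: partner A is `[CH2:1]=[CH:8]/[CH:5]=[CH:4]\Cl`, which bears C1, C4, C5 and C8, and partner B is `O=C1[CH:2]=[CH:9]C(=O)C(Cl)=C1`, which bears C2 and C9. Read the drawn change with me. C1-C9 forms and C4-C2 forms. C1-C8 drops to a single bond, and C5-C4 drops to a single bond. C8-C5 rises to a double bond. C9-C2 drops to a single bond. The reacting atoms make a ring of six atoms at the saddle point, and the arrangement is exo.

Now to the geometry. How long is the bond at the unsubstituted end? The optimised saddle point has C1-C9 measuring 2.24 Å at the transition state. The forecast of 2.20 Å for C1-C9 came out 0.04 Å too short, which counts as a hit. And the bond at the carbon that bears chlorine? There you find C4-C2 measuring 2.27 Å. On this second distance, the forecast of 2.40 Å for C4-C2 came out 0.13 Å too long, which counts as a hit. Set side by side, C1-C9 at the transition state, 2.24 Å, and C4-C2, 2.27 Å, are about the same.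

A length tells you where the atoms are; how much bonding is there already? You need a definition for that: the bond orders are of Wiberg's kind, in the IAO basis and the charges are IAO charges, at B3LYP-D3(BJ)/def2-SVP. With it in hand, the bond order of C1-C9 at the transition state, 0.35, and that of C4-C2, 0.34, are about the same. The calculation also assigns a synchronicity of 0.99 at the transition state, and along the path the bonds change in one stage. How far have the two new bonds come? Here on average the two forming bonds stand at 35% of their change in bond order at the transition state. As to the place of the saddle point on the path, the blind forecast that the transition state would be central does not hold: the transition state is early.

Some charge has moved between the molecules as well: partner A has given up 0.15 e of charge at the transition state, and partner B has taken up 0.15 e of charge at the transition state.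

Only now do we ask about energies. Here is the convention for them: barriers are counted from the separated molecules; unless something else is named they are given in electronic energy, in the gas phase, at ωB97M-V/def2-TZVP//B3LYP-D3(BJ)/def2-SVP. What does it cost to bend each molecule into the shape it has at the saddle point? In the calculation, the electronic distortion energy of partner A at B3LYP-D3(BJ)/def2-SVP in the gas phase, 25.2 kcal/mol, is larger than that of partner B, 10.5 kcal/mol. What the two bent molecules get back from each other is an electronic interaction energy of -21.1 kcal/mol between the two distorted partners at the transition state at B3LYP-D3(BJ)/def2-SVP in the gas phase. The bookkeeping is this: the 25.2 kcal/mol of electronic energy to distort partner A, the 10.5 kcal/mol of electronic energy to distort partner B and the electronic interaction energy of -21.1 kcal/mol between them add up to the barrier of 14.6 kcal/mol in electronic energy above the separated molecules at B3LYP-D3(BJ)/def2-SVP in the gas phase.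

What lies at the end of the path? The product side comes with a reaction energy in electronic energy between the separate, relaxed molecules of the two sides at ωB97M-V/def2-TZVP//B3LYP-D3(BJ)/def2-SVP in the gas phase that comes to -43.8 kcal/mol.

That leaves the height of the climb itself. The computed result is a 22.3 kcal/mol barrier in electronic energy above the separated molecules at ωB97M-V/def2-TZVP//B3LYP-D3(BJ)/def2-SVP in the gas phase. The blind forecast of 18.0 kcal/mol for the barrier in electronic energy above the separated molecules at ωB97M-V/def2-TZVP//B3LYP-D3(BJ)/def2-SVP in the gas phase came out 4.3 kcal/mol too low.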